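`C[C:3](C)=[S+:5][O-:6].O=C/[CH:7]=[CH:2]/C(F)(F)F`

We have two bonds to make on this board, C3-C2 and O6-C7, and the whole step is `C[C:3](C)=[S+:5][O-:6].O=C/[CH:7]=[CH:2]/C(F)(F)F>>C[C:3]1(C)[S:5][O:6][C@H:7](C=O)[C@H:2]1C(F)(F)F`. No bond on the board breaks. C3-S5 drops to a single bond, and C2-C7 drops to a single bond. As drawn, from left to right, this step is a 1,3-dipolar cycloaddition of a sulfine (a thiocarbonyl oxide) to an alkene.

Let us walk round the two molecules. In the sulfine, C3 carries two methyl groups and a double bond to S5. S5 has a formal positive charge and holds O6, which has a formal negative charge. In the alkene, C7 bears the aldehyde group and C2 bears the trifluoromethyl group. C3 joins C2 and O6 joins C7, so a ring closes through S5.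

At the saddle point the reacting atoms form a ring of five atoms: C3, S5, O6, C7 and C2. That saddle point is endo, with the aldehyde carbonyl group s-trans to the reacting C2-C7 double bond. It and the minima on both sides were optimised at B3LYP-D3(BJ)/def2-SVP, and every other level on our board is a single point on those geometries.

So we have some questions to put. What barrier do we get at the level where the structures were found? What does the reaction energy come to there? And when we keep those structures and change the level, how far does each number differ, and in which direction?

What follows is electronic energy at B3LYP-D3(BJ)/def2-SVP in the gas phase wherever nothing else is named, with each barrier counted from the separated molecules. For the step on the board the calculation gives a barrier in electronic energy above the separated molecules at B3LYP-D3(BJ)/def2-SVP in the gas phase that comes to 10.1 kcal/mol. Across the whole step we then have a -38.7 kcal/mol reaction energy in electronic energy between the separate, relaxed molecules of the two sides at B3LYP-D3(BJ)/def2-SVP in the gas phase.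

Now we turn to the first of the single points. It carries a barrier in electronic energy above the separated molecules at B3LYP/def2-SVP//B3LYP-D3(BJ)/def2-SVP in the gas phase that comes to 20.9 kcal/mol. Beside it stands a -28.6 kcal/mol reaction energy in electronic energy between the separate, relaxed molecules of the two sides at B3LYP/def2-SVP//B3LYP-D3(BJ)/def2-SVP in the gas phase. At B3LYP-D3(BJ)/def2-SVP, in electronic energy, the D3(BJ) dispersion term lowers the barrier, counted from the separated molecules, by 10.8 kcal/mol.

Next comes a second single point on the same structures. Here we have a barrier in electronic energy above the separated molecules at PBE0-D3(BJ)/def2-SVP//B3LYP-D3(BJ)/def2-SVP in the gas phase that comes to 10.2 kcal/mol. The two sides of the step are separated by a -45.6 kcal/mol reaction energy in electronic energy between the separate, relaxed molecules of the two sides at PBE0-D3(BJ)/def2-SVP//B3LYP-D3(BJ)/def2-SVP in the gas phase. In electronic energy in the gas phase, the change from B3LYP-D3(BJ)/def2-SVP to PBE0-D3(BJ)/def2-SVP//B3LYP-D3(BJ)/def2-SVP moves the barrier, counted from the separated molecules, by 0.0 kcal/mol, which counts as about the same.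

Last on the board comes a third single point. It brings a barrier in electronic energy above the separated molecules at M06-2X/6-31G(d)//B3LYP-D3(BJ)/def2-SVP in the gas phase that comes to 12.4 kcal/mol. With it goes a -48.3 kcal/mol reaction energy in electronic energy between the separate, relaxed molecules of the two sides at M06-2X/6-31G(d)//B3LYP-D3(BJ)/def2-SVP in the gas phase. In electronic energy in the gas phase, the change from B3LYP-D3(BJ)/def2-SVP to M06-2X/6-31G(d)//B3LYP-D3(BJ)/def2-SVP raises the barrier, counted from the separated molecules, by 2.3 kcal/mol. Outside that comparison, ωB97M-V/def2-TZVP, which benchmarks usually find more accurate, gives this step a barrier of 22.3 kcal/mol and a reaction energy of -31.4 kcal/mol on the same geometries.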